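`[CH:6]#[N+:3][NH-:2].CO[C@H](C)[CH:8]=[O:5]`

The ring in which the bonds change holds five reacting atoms at the saddle point, C6, N3, N2, C8 and O5, and the labels stand in the reaction as drawn: `[CH:6]#[N+:3][NH-:2].CO[C@H](C)[CH:8]=[O:5]>>CO[C@H](C)[C@@H:8]1[NH:2][N:3]=[CH:6][O:5]1`. As drawn, from left to right, this step is a 1,3-dipolar cycloaddition of a nitrile imine to a carbonyl group.

One molecule, `[CH:6]#[N+:3][NH-:2]`, is a chain of three heavy atoms. C6 is its carbon end, bearing one hydrogen and a triple bond to N3. N3 carries the formal positive charge and no hydrogen, and a single bond joins it to N2. N2 is the nitrogen end of the chain, with one hydrogen and the formal negative charge.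

The other molecule, `CO[C@H](C)[CH:8]=[O:5]`, is an aldehyde. C8 is the carbonyl carbon, with one hydrogen and a double bond to O5. Its remaining neighbour is an unlabelled stereocentre, drawn with a defined configuration, which bears a methoxy group, a methyl group and a hydrogen. This stereocentre is outside the ring of reacting atoms.

Two bonds form in this step. C6-O5 is a new bond between the carbon end of the chain and the carbonyl oxygen. N2-C8 is a new bond between the nitrogen end of the chain and the carbonyl carbon. C6-N3 is drawn triple on the left and double on the right. O5-C8 drops to a single bond.

What is new in the product, `CO[C@H](C)[C@@H:8]1[NH:2][N:3]=[CH:6][O:5]1`, is a five-membered ring closed by those two new bonds, and the formal charges are gone. C6 now bears its hydrogen, O5 and a double bond to N3. N2 bears its hydrogen and stands between N3 and C8. C8 is now a stereocentre, bearing O5, N2, a hydrogen and the side chain.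

B3LYP-D3(BJ)/def2-SVP for energies, geometries and harmonic frequencies alike, ideal gases at 298.15 K and 1 atm each; in this class two molecules meet at the saddle point, and barriers count from the separated molecules. A Gibbs free energy of activation adds to the electronic barrier the changes in zero-point energy, thermal enthalpy and, times minus the temperature, entropy. 4.1 kcal/mol in electronic energy, 17.5 kcal/mol in free energy: a correction of +13.4 kcal/mol. Two molecules become one unit at the saddle point, so free motion turns into vibration: the entropy term alone comes to +12.4 kcal/mol. 39 reactions of the class are counted: their median correction is +13.7 kcal/mol, and four of five run from +12.8 kcal/mol to +14.8 kcal/mol; here it lies inside that range. For a further reaction of the class: its electronic barrier plus 13.7 kcal/mol, margin 1.1 kcal/mol: enough in at least four of five counted reactions. 4.1 kcal/mol plus 13.7 kcal/mol makes 17.8 kcal/mol; computed: 17.5 kcal/mol; the gap, 0.3 kcal/mol, lies inside the margin.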